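Note to self on a forecast made blind. The forecaster could see the two structures, the bonds that change, the level, the medium and what was being asked. It could not see a single number of the calculation: no energy, no length, no bond order. Everything it would say had to come from the drawing, so I start there too.

The step as drawn: `c1ccc([C:6]#[N+:1][S-:8])cc1.CCC[C:7]#[C:4]C>>CCC[c:7]1[s:8][n:1][c:6](-c2ccccc2)[c:4]1C`.

The step drawn here, read from left to right, is a 1,3-dipolar cycloaddition of a nitrile sulfide to an alkyne.

Partner A is `[S-:8][N+:1]#[C:6]c1ccccc1`, which bears N1, C6 and S8, and partner B is `C[C:4]#[C:7]CCC`, which bears C4 and C7.

Reading the drawing slowly, starting with partner A. C6 carries the phenyl ring and is joined by a triple bond to N1. N1 carries the formal plus charge, and the formal minus charge sits on the terminal S8. So C6 and S8 are the two ends of a three-atom chain. Partner B has one triple bond, between C4 and C7. C4 bears a methyl group and C7 bears a propyl group. In the drawn product C6-C4 forms and S8-C7 forms, so a ring of five atoms closes: S8, N1, C6, C4 and C7. Two bonds form and nothing is drawn as leaving, so every atom of both partners stays in the product. The phenyl ring stays on C6, the methyl group on C4 and the propyl group on C7, and N1 sits between C6 and S8 in the new ring. The drawing fixes which end of partner A meets which carbon of partner B. Three questions stay open: how high the climb is, how long the two new contacts are at the saddle point, and where on the path that saddle point lies.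

The forecaster pictured the nitrile sulfide as a soft dipole with high-lying orbitals. It reasoned that an alkyne with only alkyl groups would let the filled orbital of the dipole and the empty orbital of the alkyne dominate. It thought that this would make the addition quite easy. The forecaster argued that forming the new ring would add strong driving force. It guessed a barrier from those two points. The forecaster reasoned that the larger covalent radius of sulfur would make its forming bond intrinsically longer at the transition state. It guessed one length for each of the two contacts. The forecaster judged that strong exothermicity and still-long forming bonds should place the transition state early on the path.

Now the calculation. The saddle point carries a single imaginary frequency of 370i cm-1. For the energies, what follows is electronic energy at ωB97M-V/def2-TZVP on geometries from B3LYP-D3(BJ)/def2-SVP in the gas phase, with each barrier counted from the complex of the two partners, wherever nothing else is named.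

Three continuum checks come up front. Going from the gas phase to the SMD (solvation model based on density) continuum model of acetonitrile at B3LYP-D3(BJ)/def2-SVP, in electronic energy, raises the barrier, counted from the complex of the two partners, by 1.6 kcal/mol. Going from the gas phase to a conductor-like polarizable continuum model of toluene at B3LYP-D3(BJ)/def2-SVP, in electronic energy, moves the barrier, counted from the complex of the two partners, by 0.5 kcal/mol: the two values count as about the same. Going from the gas phase to the SMD (solvation model based on density) continuum model of toluene at B3LYP-D3(BJ)/def2-SVP, in electronic energy, moves the barrier, counted from the complex of the two partners, by 1.0 kcal/mol: the two values count as about the same.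

Now the barrier itself, method by method. On the geometries optimised at B3LYP-D3(BJ)/def2-SVP, the saddle point's and those of the minima on both sides, the barrier in electronic energy above the complex of the two partners in the gas phase comes to 20.1 kcal/mol at B3LYP-D3(BJ)/def2-SVP, 19.5 kcal/mol at B3LYP-D3(BJ)/6-31G(d), 20.7 kcal/mol at B3LYP-D3(BJ)/def2-TZVP, 24.1 kcal/mol at ωB97X-D/6-311+G(d,p) and 21.9 kcal/mol at ωB97M-V/def2-TZVP. The blind forecast of 13.0 kcal/mol for the barrier in electronic energy above the complex of the two partners at ωB97M-V/def2-TZVP//B3LYP-D3(BJ)/def2-SVP in the gas phase proved 8.9 kcal/mol too low. Next comes a -74.7 kcal/mol reaction energy between the minima at the two ends of the path, in electronic energy at ωB97M-V/def2-TZVP//B3LYP-D3(BJ)/def2-SVP in the gas phase.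

On to the geometry. On the carbon side the optimised structures show C6-C4 at 1.45 Å at the product end of the path and C6-C4 at 2.32 Å at the transition state. The forecast of 2.25 Å for C6-C4 proved 0.07 Å too short, which counts as a hit. The sulfur side has S8-C7 at 1.73 Å at the product end of the path and S8-C7 at 2.69 Å at the transition state. The forecast of 2.55 Å for S8-C7 proved 0.14 Å too short, which counts as a hit.

Now bond orders and charges. Bond orders are Wiberg bond orders in the IAO basis and charges are IAO charges, at B3LYP-D3(BJ)/def2-SVP. The two forming bonds carry a bond order of 0.23 for C6-C4 at the transition state and a bond order of 0.23 for S8-C7. The old multiple bonds stand at a bond order of 2.17 for C6-N1 and a bond order of 2.52 for C4-C7. S8 shows a charge of -0.10 e on S8 at the reactant end of the path and then a charge of 0.02 e on S8 at the transition state. C6 shows a charge of 0.13 e on C6 at the reactant end of the path and then a charge of 0.11 e on C6 at the transition state. On partner B, C4 has a charge of -0.08 e on C4 at the reactant end of the path and then a charge of -0.10 e on C4 at the transition state. Its neighbour C7 has a charge of -0.07 e on C7 at the reactant end of the path and then a charge of -0.04 e on C7 at the transition state.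

Next, the motion at the saddle point: C6-C4 makes up 79% of the stretching of the two forming bonds in the imaginary mode, and S8-C7 makes up 21% of the stretching of the two forming bonds in the imaginary mode.

Last question: where on the path does the saddle point lie? C6-C4 has made 19% of its change in bond order at the transition state, and S8-C7 has made 20% of its change in bond order. S8-C7 and C6-C4 are about equally far along at the transition state, with a synchronicity of 0.98 at the transition state. Along the path the bonds change in one stage. The two forming bonds have made 20% of their change in bond order on average at the transition state. The blind forecast that the transition state would be early holds: this is an early transition state.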